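`[C@]12(C)C(C)(C)[C@H](C[C@@H]1NC(=O)CCn1c3ccccc3n[c:6]1[CH:2]1[CH2:8][CH2:7][N:3]([CH2:1][CH2:4]1)[CH2:5]C)CC2`

Every bond stays in place on both sides of this step: the fused benzimidazole stays on C2 through C6, the ethyl group stays on N3 through C5, and the bicyclic amide arm stays on the benzimidazole nitrogen. What does it cost this ring to change shape? Begin with the drawing.

`[C@]12(C)C(C)(C)[C@H](C[C@@H]1NC(=O)CCn1c3ccccc3n[c:6]1[CH:2]1[CH2:8][CH2:7][N:3]([CH2:1][CH2:4]1)[CH2:5]C)CC2`

The moving part is the saturated ring C1-C4-C2-C8-C7-N3, closed by the bond from N3 to C1. What happens here is a piperidine ring moving out of its chair. Ring atoms C2 and N3 sit across from each other, each carrying its substituent. The neural network potential OrbMol v2 supplied the energies and structures.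

The forecaster took the ordinary chair-to-twist-boat change of cyclohexane as the reference, with a crest of eclipsed bonds and a shallow minimum beyond it. It reasoned that N3 softened the torsions around that atom a little, since the ring had fewer hydrogen-hydrogen eclipsing contacts there and a lone pair took the place of a hydrogen, leaving the strain at or just below the hydrocarbon value. It saw the substituents at opposite ends of the ring pointing outward in a twist-boat, free of any severe flagpole clash, with N3 able to relax by inverting slightly. It expected a small penalty at the crest as C2 flattened and the aromatic carbon C6 came into contact with the hydrogens on C4 and C8. The distant bornyl amide seemed to matter little unless it folded back. It therefore settled on a barrier near the usual value and a twist-boat lying about half as high.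

C6 on C2 is equatorial and C5 on N3 is equatorial in the starting chair. The ring sets out as a chair and finishes as a twist-boat. The potential imitates ωB97M-V in def2-TZVPD. The ring's puckering amplitude moves from 0.58 Å through 0.62 Å at the top to 0.76 Å. The angle sum at N3 is about 335° in the chair, 348° at the top and about 340° in the twist-boat. Barriers start from the starting form, as gas-phase electronic energy. The answer to your question is a climb of 13.1 kcal/mol to the saddle point. The path began from one initial conformer. The forecast of 10.8 kcal/mol for the barrier lay 2.3 kcal/mol too low. The second minimum sits 7.5 kcal/mol above the first. On the end minus the start the forecaster named 5.8 kcal/mol, which is 1.7 kcal/mol too low. The twist-boat needs 5.6 kcal/mol for the reverse step. The inverted chair lies beyond this step and was not computed.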